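On seeing `[CH3:6][OH:4].FC(F)[C:9](c1ccccn1)=[O:3]>>[CH2:6]=[O:4].FC(F)[C@@H:9](c1ccccn1)[OH:3]`, the forecaster thought that H6 and H4 would cross in a single transition state.

As drawn, from left to right, this step is an uncatalysed transfer of two hydrogens from an alcohol to a carbonyl group.

Partner A is `[CH3:6][OH:4]`, which bears H6, O4, H4 and C6, and partner B is `[O:3]=[C:9](c1ccccn1)C(F)F`, which bears O3 and C9.

What can be read from the drawing alone? H6-C6 and O4-H4 break, and H6-C9 and H4-O3 form. C6-O4 rises to a double bond and C9-O3 drops to a single bond. C9 carries a difluoromethyl group and a pyridyl ring besides O3. C6 carries only hydrogens besides O4. Three things remain unknown from this drawing: how high the barrier stands, how long the two contacts of H6 are, and where the saddle point lies along the path.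

The forecaster reasoned that the difluoromethyl group and the pyridyl ring should leave C9 unusually electrophilic and well suited to accept H6. The forecaster judged the removal of H6 from C6 to be the hard part, with no metal or base present to polarise the alcohol. The forecaster argued that the move of H4 to O3 should be the easy part. The forecaster expected the activated ketone to bring the barrier of this cyclic transfer down somewhat. For the geometry, the forecaster pictured H6 roughly midway between C6 and C9, with both bonds stretched. The forecaster reasoned that the electrophilic C9 should let H6-C6 stay a little shorter than H6-C9. Overall, the transition state should be central.

Each of those claims needs a number, and an energy needs its terms: energies are given in electronic energy with zero-point energy at ωB97M-V/def2-TZVP//B3LYP-D3(BJ)/def2-SVP in the gas phase, unless something else is named, and a barrier is counted from the complex of the two partners.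

What does the climb cost the two molecules? The electronic distortion energy of partner B at B3LYP-D3(BJ)/def2-SVP in the gas phase, 16.8 kcal/mol, is smaller than that of partner A, 47.5 kcal/mol. And what does their contact pay back? The distorted pair shows an electronic interaction energy of -43.2 kcal/mol between the two distorted partners at the transition state at B3LYP-D3(BJ)/def2-SVP in the gas phase.

How far does the height move with the method? Keeping the structures of the saddle point and of the minima on both sides as B3LYP-D3(BJ)/def2-SVP gave them, the barrier in electronic energy with zero-point energy above the complex of the two partners in the gas phase is 26.9 kcal/mol at B3LYP-D3(BJ)/def2-SVP, 30.2 kcal/mol at B3LYP-D3(BJ)/6-31G(d), 28.4 kcal/mol at B3LYP-D3(BJ)/def2-TZVP, 24.6 kcal/mol at PBE0-D3(BJ)/def2-TZVP and 30.9 kcal/mol at ωB97M-V/def2-TZVP.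

The blind forecast of 33.0 kcal/mol for the barrier in electronic energy with zero-point energy above the complex of the two partners at ωB97M-V/def2-TZVP//B3LYP-D3(BJ)/def2-SVP in the gas phase came out 2.1 kcal/mol too high.

What remains across the whole step? The path closes with a reaction energy in electronic energy with zero-point energy between the minima at the two ends of the path at ωB97M-V/def2-TZVP//B3LYP-D3(BJ)/def2-SVP in the gas phase that comes to -0.5 kcal/mol.

Next comes the saddle point itself, and the first thing to establish is that it is a genuine one. The optimised structure has a single imaginary frequency of 1445i cm-1, and the path runs in one stage.

Where does H6 stand on its way to C9? The structure places it with an H6-C9 distance of 1.33 Å at the transition state.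

The forecast of 1.40 Å for H6-C9 came out 0.07 Å too long, which counts as a hit.

For the other contact of H6, the path has an H6-C6 distance of 1.11 Å at the reactant end of the path and then an H6-C6 distance of 1.34 Å at the transition state.

The forecast of 1.34 Å for H6-C6 came out exactly right, which counts as a hit.

The second moving hydrogen needs the same check, and H4 sits between its two oxygens with an O4-H4 distance of 1.19 Å and an H4-O3 distance of 1.19 Å.

Lengths leave the electrons unaccounted for, and bond orders and charges need their own terms: charges are IAO charges and bond orders are Wiberg bond orders in the IAO basis, at B3LYP-D3(BJ)/def2-SVP.

Which way does charge travel? Partner A has given up 0.25 e of charge at the transition state, and partner B has taken up 0.25 e of charge at the transition state. The frontier orbitals stand beside this: the gap from the HOMO of partner B to the LUMO of partner A at B3LYP-D3(BJ)/def2-SVP, 8.6 eV, is larger than the gap from the HOMO of partner A to the LUMO of partner B at B3LYP-D3(BJ)/def2-SVP, 4.8 eV.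

What do the bonds to the moving hydrogens look like at the saddle point? The bond order of H6-C9 at the transition state, 0.46, and that of H4-O3, 0.44, are about the same, and the bond order of H6-C6 at the transition state, 0.46, and that of O4-H4, 0.43, are about the same. The two carbon-oxygen bonds show C6-O4 with a bond order of 1.34 at the transition state and C9-O3 with a bond order of 1.28.

Where, then, does the saddle point lie along the path? The four forming and breaking bonds have made 51% of their change in bond order on average.

The blind forecast that the transition state would be central holds: this is a central transition state.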